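`CC(C)/[C:6](=[N:4]\C)[N:1]=[N+:3]=[N-:7]`

Which bonds among C6, N1, N3, N4 and N7 have to be made and broken in `CC(C)/[C:6](=[N:4]\C)[N:1]=[N+:3]=[N-:7]>>CC(C)[c:6]1[n:4](C)[n:7][n:3][n:1]1`? The step drawn here, read from left to right, is an azide-tetrazole ring closure. One bond has to form, N4-N7, and as drawn no bond breaks. C6-N1, a single bond in the reactant, gains double-bond character. N4-C6 is the double bond of the reactant and a ring bond of the product. N3-N7 is the outer bond of the azide chain on the left and a ring bond on the right.

What does the reactant carry at these atoms? It is one neutral molecule, and its carbon C6 holds three neighbours: an isopropyl group, N4 through the double bond, and N1 through a single bond. N4 bears a methyl group besides C6. The double bond is drawn with that methyl group on the side of the isopropyl group, across from the azide chain. The chain runs N1, N3, N7, with a formal positive charge on N3 and a formal negative charge on N7, and N7 is its open end with no further substituent.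

Which atoms have to meet? N4 and N7 stand at the two ends of the five-atom path N4, C6, N1, N3, N7, within the same molecule. No second molecule takes part, and the new bond joins the two ends of that path.

What is new in the product? A five-membered ring of C6, N4, N7, N3 and N1 has closed, free of formal charges. N4 now bears the methyl group, C6 and N7, and the isopropyl group stays on C6.

Both barriers are electronic energies in the gas phase, counted from the reactant at its lowest located minimum, on geometries from B3LYP-D3(BJ)/def2-SVP. 13.9 kcal/mol at B3LYP/def2-SVP, 13.3 kcal/mol at B3LYP-D3(BJ)/def2-SVP: this step's barrier moves by -0.6 kcal/mol between the two. Of its class 355 steps are computed alike: for them that move has a median of -0.6 kcal/mol, and eight of ten lie between -1.0 kcal/mol and -0.5 kcal/mol: this step lies inside that span. Add the class's median to a barrier at B3LYP/def2-SVP: in eight of ten or more of these steps the sum lay within 0.4 kcal/mol of the barrier at B3LYP-D3(BJ)/def2-SVP; on a next step of the class allow for as much. On this step itself 13.9 kcal/mol with the median added gives 13.3 kcal/mol, 0.0 kcal/mol from the 13.3 kcal/mol at B3LYP-D3(BJ)/def2-SVP: within that allowance.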